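Question: for the ring closure of `C/C=N/C(C)=C(O)O` to `CC1=NC(C)C1(O)O`, how does the computed barrier respond when the level of theory is changed while the structures are kept?

Answer. The bonds come before any energy. With the labels of `C[C:3](/[N:6]=[CH:5]/C)=[C:9](O)O>>C[C:3]1=[N:6][CH:5](C)[C:9]1(O)O`, the new bond C9-C5 forms and joins the carbon that bears the two hydroxyl groups to the carbon at the other end of the chain. C9-C3 drops to a single bond. C3-N6 rises to a double bond. C5-N6 drops to a single bond. No bond breaks, so the chain C9, C3, N6, C5 simply closes on itself, and the product as drawn holds a ring of four atoms. At the saddle point the reacting atoms form a ring of four atoms as well.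

The saddle point and the minima on both sides were optimised at B3LYP-D3(BJ)/def2-SVP in the gas phase, and every other level is a single point on those structures. As for the convention, energies are given in electronic energy at B3LYP-D3(BJ)/def2-SVP in the gas phase, unless something else is named, and a barrier is counted from the minimum at the reactant end of the path.

Three things are open. What does the dispersion term do to the barrier? What does the change to the other levels do to it? On which side of zero does the reaction energy lie at each of them?

The shifts come before the barriers. For the dispersion term, at B3LYP-D3(BJ)/def2-SVP, in electronic energy, the D3(BJ) dispersion term moves the barrier, counted from the minimum at the reactant end of the path, by 0.7 kcal/mol, which counts as about the same. For the change of level, going from B3LYP-D3(BJ)/def2-SVP to ωB97M-V/def2-TZVP//B3LYP-D3(BJ)/def2-SVP, in electronic energy in the gas phase, lowers the barrier, counted from the minimum at the reactant end of the path, by 1.3 kcal/mol.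

Now the barriers themselves: with the saddle point and the minima on both sides kept as optimised at B3LYP-D3(BJ)/def2-SVP, the barrier in electronic energy above the minimum at the reactant end of the path in the gas phase comes to 40.1 kcal/mol at B3LYP-D3(BJ)/def2-SVP, 40.8 kcal/mol at B3LYP/def2-SVP, 41.2 kcal/mol at M06-2X/def2-TZVP and 38.8 kcal/mol at ωB97M-V/def2-TZVP.

The reaction energies are taken in the same order of levels. At the geometry's own level the closure has a 6.8 kcal/mol reaction energy in electronic energy between the minima at the two ends of the path at B3LYP-D3(BJ)/def2-SVP in the gas phase. With the dispersion term left out, the calculation finds a 7.4 kcal/mol reaction energy in electronic energy between the minima at the two ends of the path at B3LYP/def2-SVP//B3LYP-D3(BJ)/def2-SVP in the gas phase. The next level in the row yields a 2.4 kcal/mol reaction energy in electronic energy between the minima at the two ends of the path at M06-2X/def2-TZVP//B3LYP-D3(BJ)/def2-SVP in the gas phase. The row ends with a -0.7 kcal/mol reaction energy in electronic energy between the minima at the two ends of the path at ωB97M-V/def2-TZVP//B3LYP-D3(BJ)/def2-SVP in the gas phase.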